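`C=[C:9]=[N:2]/[CH:4]=[CH:3]\C`

A: Begin with the bonds. C3-C9 forms, and that is the only new bond. It joins the carbon that carries the methyl group to the central carbon of the cumulated end in `C=[C:9]=[N:2]/[CH:4]=[CH:3]\C`.

B: And what goes with it along the chain?

A: C4-C3 drops to a single bond. C4-N2 rises to a double bond. N2-C9 drops to a single bond. The methylene group on C9 keeps its double bond and ends up outside the ring in `C=[C:9]1[N:2]=[CH:4][CH:3]1C`.

B: So C9, N2, C4 and C3 are the atoms that matter. What shape do they take at the saddle point?

A: There the reacting atoms form a ring of four atoms. The saddle point and the minima on both sides were optimised at B3LYP-D3(BJ)/def2-SVP, and every other level is a single point on those geometries.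

B: Then my questions are plain. How high is the climb to that ring closure? How does the value move when the functional changes, or when the dispersion term is left out?

A: A convention before any energy: what follows is electronic energy at B3LYP-D3(BJ)/def2-SVP in the gas phase wherever nothing else is named, with each barrier counted from the minimum at the reactant end of the path.

B: Good. Now the barriers, one functional after another.

A: For this ring closure, on the geometries optimised at B3LYP-D3(BJ)/def2-SVP, the saddle point's and those of the minima on both sides, the barrier in electronic energy above the minimum at the reactant end of the path in the gas phase comes to 44.9 kcal/mol at B3LYP/def2-SVP, 44.0 kcal/mol at M06-2X/def2-TZVP and 44.3 kcal/mol at B3LYP-D3(BJ)/def2-SVP.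

B: And the two ends of the path? Where does the ring stand against the open chain?

A: Without the dispersion term the calculation gives a reaction energy of 3.9 kcal/mol in electronic energy between the minima at the two ends of the path at B3LYP/def2-SVP//B3LYP-D3(BJ)/def2-SVP in the gas phase. With the term it gives a reaction energy of 3.9 kcal/mol in electronic energy between the minima at the two ends of the path at B3LYP-D3(BJ)/def2-SVP in the gas phase.

B: And with the other functional?

A: There the calculation gives a reaction energy of 1.9 kcal/mol in electronic energy between the minima at the two ends of the path at M06-2X/def2-TZVP//B3LYP-D3(BJ)/def2-SVP in the gas phase.

B: Back to the barrier, then. What does the dispersion term do to it by itself?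

A: For this saddle point, at B3LYP-D3(BJ)/def2-SVP, in electronic energy, the D3(BJ) dispersion term moves the barrier, counted from the minimum at the reactant end of the path, by 0.6 kcal/mol, which counts as about the same.

B: And the change of functional and basis set, set against the level of the geometries?

A: According to the calculation, going from B3LYP-D3(BJ)/def2-SVP to M06-2X/def2-TZVP//B3LYP-D3(BJ)/def2-SVP, in electronic energy in the gas phase, moves the barrier, counted from the minimum at the reactant end of the path, by 0.3 kcal/mol, which counts as about the same.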